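Question: for the step `C[C:7](=O)[O:1]/[C:5](C)=[N:8]/c1ccc(C#N)cc1>>C[C:7](=O)[N:8](c1ccc(C#N)cc1)[C:5](C)=[O:1]`, which bonds are new on the product side, which are gone, and where does this step stand in its class?

On the left, C7 is the carbonyl carbon of an acetyl group, and O1 joins that group to C5. C5 carries a methyl group and stands in a double bond to N8, and N8 carries a para-cyanophenyl ring, with the cyano group para to N8. The left-hand molecule, `C[C:7](=O)[O:1]/[C:5](C)=[N:8]/c1ccc(C#N)cc1`, is an imidate whose oxygen carries an acetyl group. The right-hand molecule, `C[C:7](=O)[N:8]([C:5](C)=[O:1])c1ccc(C#N)cc1`, is an imide: N8 carries the same ring and two acetyl groups, with C7 the carbonyl carbon of one and C5 the carbonyl carbon of the other.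

The step drawn here, read from left to right, is a Mumm rearrangement.

N8-C7 forms, and this is the new bond between the two halves of the molecule. O1-C7 breaks, and C7 passes from O1 to N8 in the same step. C5-O1 rises to a double bond, which makes O1 the carbonyl oxygen of the acetyl group built on C5. C5-N8 drops to a single bond. N8 has two neighbours on the left, C5 and a ring carbon, and three on the right, where C7 joins them. O1 has two neighbours on the left, C5 and C7, and one on the right, C5. Each side is one molecule with no formal charge, and the two are isomers.

Electronic energies in the gas phase are used throughout; one set of geometries, optimised at B3LYP-D3(BJ)/def2-SVP, serves both levels; a reaction energy is the difference between the reactant and the product, each at its lowest located minimum.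

For this step the calculation gives a reaction energy of -12.4 kcal/mol at B3LYP-D3(BJ)/def2-SVP and of -10.1 kcal/mol at B3LYP-D3(BJ)/def2-TZVP, a shift of +2.3 kcal/mol.

For this class (155 counted steps), the median shift is +2.1 kcal/mol and eight of ten fall between +1.2 kcal/mol and +2.9 kcal/mol; this step is among those counted and lies inside that span.

Given a further step of the class, add 2.1 kcal/mol to the value at B3LYP-D3(BJ)/def2-SVP, and the result estimates that step's reaction energy at B3LYP-D3(BJ)/def2-TZVP, usually to within 0.9 kcal/mol, as far as that span reaches from the median; what the margin covers is the shift's spread among the counted steps, not the error of either level.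

For this step the rule yields -12.4 kcal/mol plus 2.1 kcal/mol, that is -10.3 kcal/mol, where B3LYP-D3(BJ)/def2-TZVP gives -10.1 kcal/mol; the two values lie 0.2 kcal/mol apart, inside the margin; the rule aside, 2.3 kcal/mol separates the value at B3LYP-D3(BJ)/def2-SVP from the value at B3LYP-D3(BJ)/def2-TZVP.

How often such an estimate holds was counted on some computed cases of the class; for further cases it may hold less often.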